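At the reactant end of the path stand two separate molecules, the nitrone `C=[N+]([O-])c1ccccc1` and the alkene `C=CC(=O)C(F)(F)F`. With labels on the reacting atoms, the step reads `c1ccc([N+:3](=[CH2:7])[O-:2])cc1.O=C(C(F)(F)F)[CH:5]=[CH2:6]>>O=C(C(F)(F)F)[C@H:5]1[O:2][N:3](c2ccccc2)[CH2:7][CH2:6]1`. The step drawn here, read from left to right, is a 1,3-dipolar cycloaddition of a nitrone to an alkene.

Take the nitrone to begin with. Its nitrogen N3 carries a phenyl ring, the oxygen O2 with a formal negative charge, and the carbon C7 through a double bond, and N3 itself bears the formal positive charge. O2, N3 and C7 are thus the chain of three atoms that reacts. In the alkene, the double bond joins C5 and C6. C6 is a terminal methylene carbon, and C5 bears the trifluoroacetyl group.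

Two bonds form in the drawing: C7-C6 and O2-C5. C7-N3 drops to a single bond, and C6-C5 drops to a single bond. The product holds a five-membered ring. Going round it from O2, the atoms run N3, C7, C6, C5 and back to O2. The phenyl ring stays on N3 and the trifluoroacetyl group stays on C5, and the formal charges on N3 and O2 are gone. No hydrogen moves in the drawn step: C7 and C6 each carry two hydrogens on both sides of the arrow, and C5 carries one. The transition state in the calculation is exo and s-cis, where s-cis means that the oxygen of the carbonyl group on C5 lies on the same side of that group's bond to C5 as C6-C5.

Here the level is B3LYP-D3(BJ)/def2-SVP in the gas phase, energies are told in electronic energy and a barrier is measured from the complex of the two partners, save where something else is named. By bond order is meant the Wiberg bond order in the IAO basis. The atoms to watch on the climb are C7 with C6, and O2 with C5. 26% into the stretch of the path in which the bonds change, the electronic energy at B3LYP-D3(BJ)/def2-SVP in the gas phase stands at 6.1 kcal/mol above the complex of the two partners; C7-C6 is 2.36 Å long (bond order 0.21), O2-C5 is 2.50 Å long (0.11).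

Where does the transition state lie? The transition state comes at 41% of the stretch of the path in which the bonds change.

And how far have the forming bonds come there? Early or late is judged here by the bond orders: on average the two forming bonds have come 33% of their way at the transition state (early under 40%, late over 60%), which makes it early; the place on the way, in per cent of the stretch, is a second measure.

How high does the transition state stand? The calculation gives a barrier of 7.8 kcal/mol above the complex of the two partners, in electronic energy at B3LYP-D3(BJ)/def2-SVP in the gas phase. Beside it stands a barrier of 11.6 kcal/mol above the complex of the two partners, in electronic energy at ωB97M-V/def2-TZVP//B3LYP-D3(BJ)/def2-SVP in the gas phase.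

Do C7-C6 and O2-C5 change together or one after the other? Along the path O2-C5 lags behind C7-C6. C7-C6 reaches half of its change at 44% of the stretch of the path in which the bonds change, and O2-C5 reaches half of its change at 71% of that stretch. The path has a single stage.

Next look at O2 and C5 once more, with C7 and C6 beside them. 98% into the stretch of the path in which the bonds change, the electronic energy at B3LYP-D3(BJ)/def2-SVP in the gas phase stands at 14.1 kcal/mol below the complex of the two partners; C7-C6 is 1.56 Å long (bond order 0.97), O2-C5 is 1.61 Å long (0.82). From the point at 98% of that stretch the energy has 5.8 kcal/mol yet to fall to the minimum at the product end of the path. For the step, the computation yields a -19.9 kcal/mol reaction energy between the minima at the two ends of the path, in electronic energy at B3LYP-D3(BJ)/def2-SVP in the gas phase.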